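`CC[C:7]#[N+:3][O-:5].C[C:9]#[C:2]Br>>CC[c:7]1[n:3][o:5][c:2](Br)[c:9]1C`

`Fc1cccc([C:7]#[N+:3][O-:5])c1.C[C:9]#[C:2]Br>>C[c:9]1[c:7](-c2cccc(F)c2)[n:3][o:5][c:2]1Br`

As drawn, from left to right, either reaction is a 1,3-dipolar cycloaddition of a nitrile oxide to an alkyne.

The single change between the two structures is the group on C7: an ethyl group in the ethyl member, a 3-fluorophenyl group in the 3-fluorophenyl member. Everything else in the two drawings is shared. Each reaction starts from a nitrile oxide, a chain of three atoms, C7, N3 and O5, with C7 triple-bonded to N3, a positive formal charge on N3 and a negative one on O5. The partner in both is a bromoalkyne: C9 and C2 share a triple bond, C9 carries a methyl group and C2 carries bromine. Two bonds form, C7-C9 and O5-C2, and no bond breaks as drawn. The varied group sits directly on C7, an atom that gains a bond. In the ethyl member, a methylene joins C7 and a methyl group ends the chain. In the 3-fluorophenyl member, a carbon of a benzene ring joins C7, and the fluorine stands at the meta position of that ring, away from the reacting atoms. Each product is an isoxazole, a five-membered ring of C7, N3, O5, C2 and C9, with bromine on C2, methyl on C9 and the varied group on C7.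

A barrier means, for both members, the height above the separated molecules; all barriers here are electronic energies in the gas phase; two barriers that lie 1.0 kcal/mol or less apart count as too close to call; each structure is the one optimised at B3LYP-D3(BJ)/def2-SVP, whatever the level of its energy. For the ethyl member the barrier at B3LYP/def2-SVP is 20.7 kcal/mol, for the 3-fluorophenyl member it is 21.9 kcal/mol; the gap is 1.2 kcal/mol, and the lower barrier is the ethyl member's. At B3LYP-D3(BJ)/def2-SVP the barrier is 14.3 kcal/mol for the ethyl member and 14.5 kcal/mol for the 3-fluorophenyl member, a gap of 0.2 kcal/mol: too close to call. Going from B3LYP/def2-SVP to B3LYP-D3(BJ)/def2-SVP, the barrier of the ethyl member moves by -6.4 kcal/mol, that of the 3-fluorophenyl member by -7.4 kcal/mol: the gap (the 3-fluorophenyl member's barrier less the ethyl member's) goes from +1.2 kcal/mol to +0.2 kcal/mol and so moves by 1.0 kcal/mol. Across 244 counted pairs of 171 reactions in this class, the sizes of the moves have these medians: 6.4 kcal/mol for a barrier, 0.4 kcal/mol for a gap; for eight of ten gaps the move is 1.0 kcal/mol or less; the order that is called at B3LYP/def2-SVP, in 134 pairs, stands at B3LYP-D3(BJ)/def2-SVP in 115, is turned round in none and is too close to call in 19; this pair is one of those counted. Where a further pair of the class comes in, take the gap at B3LYP/def2-SVP as the estimate of the gap at B3LYP-D3(BJ)/def2-SVP, usually to within 1.0 kcal/mol; the barriers themselves move at least twice as far: 6.4 kcal/mol in the median against 0.4 kcal/mol; the 1.0 kcal/mol comes from the spread of the gaps' moves and says nothing of the error of either level. Here the gap moves by 1.0 kcal/mol, which is within the allowance of 1.0 kcal/mol; the pair's order, called at B3LYP/def2-SVP, comes too close to call at B3LYP-D3(BJ)/def2-SVP.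

How often such an estimate holds was counted on some computed cases of the class; for further cases it may hold less often.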